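I start with the drawing: `COC(=O)[N:4]=[N+:2]=[N-:7].C1CC1[CH:8]=[CH2:6]>>COC(=O)[N:4]1[N:2]=[N:7][C@H:8](C2CC2)[CH2:6]1`. N4 carries the ester group. N7 is the bare end of the azide, and N2 sits between them. On the other partner, C8 carries the cyclopropyl ring and C6 is a methylene end. I commit to the bonds next. Two new bonds must form: N4-C6 and N7-C8. N4-N2 drops to a single bond, and C6-C8 drops to a single bond. The product ring holds five atoms: N4, N2, N7, C8 and C6.

The step drawn here, read from left to right, is a 1,3-dipolar cycloaddition of an azide to an alkene.

Now I ask what the structures alone promised. The forecaster reasoned that the ester group would pull electron density from the azide. It expected this to make the azide a better electrophilic partner. The forecaster thought the cyclopropyl group would donate somewhat into the alkene. It reasoned that bending the azide away from linearity would dominate the barrier. The forecaster expected a barrier somewhat below that of a plain alkyl azide on ethylene. The forecaster judged that trading two pi bonds for two sigma bonds would be strongly exothermic.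

I need an energy now. The setting, unless another is named: electronic energy, ωB97M-V/def2-TZVP//B3LYP-D3(BJ)/def2-SVP, the gas phase, with a barrier measured from the separated molecules. For this saddle point the calculation arrives at a barrier that comes to 21.7 kcal/mol above the separated molecules, in electronic energy at ωB97M-V/def2-TZVP//B3LYP-D3(BJ)/def2-SVP in the gas phase. The blind forecast of 19.0 kcal/mol for the barrier in electronic energy above the separated molecules at ωB97M-V/def2-TZVP//B3LYP-D3(BJ)/def2-SVP in the gas phase was 2.7 kcal/mol too low.

Next I move the zero to the reactant end of the path. That count yields a barrier that comes to 26.5 kcal/mol above the complex of the two partners, in electronic energy at ωB97M-V/def2-TZVP//B3LYP-D3(BJ)/def2-SVP in the gas phase. I keep both zeros in view and set them side by side once more. Counted from the complex of the two partners the barrier in electronic energy at B3LYP-D3(BJ)/def2-SVP in the gas phase is 6.5 kcal/mol higher than counted from the separated molecules. The depth of the complex is no sharp number here: in a double-zeta basis close partners borrow each other's basis functions, and that lowers both the complex and the transition state by a few kcal/mol against the separated molecules.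

Now I hold the structures still and change the method. Keeping the structures of the saddle point and of the minima on both sides as B3LYP-D3(BJ)/def2-SVP gave them, the barrier in electronic energy above the separated molecules in the gas phase is 14.5 kcal/mol at B3LYP-D3(BJ)/def2-SVP, 18.0 kcal/mol at PBE0-D3(BJ)/def2-TZVP, 23.2 kcal/mol at ωB97X-D/def2-TZVP and 21.7 kcal/mol at ωB97M-V/def2-TZVP. I take the shifts one at a time. From B3LYP-D3(BJ)/def2-SVP to PBE0-D3(BJ)/def2-TZVP//B3LYP-D3(BJ)/def2-SVP the barrier, counted from the separated molecules, rises by 3.5 kcal/mol; both barriers are in electronic energy in the gas phase. From B3LYP-D3(BJ)/def2-SVP to ωB97X-D/def2-TZVP//B3LYP-D3(BJ)/def2-SVP the barrier, counted from the separated molecules, rises by 8.7 kcal/mol; both barriers are in electronic energy in the gas phase.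

Last, I follow the step to its end. The path closes with a -25.0 kcal/mol reaction energy between the minima at the two ends of the path, in electronic energy at ωB97M-V/def2-TZVP//B3LYP-D3(BJ)/def2-SVP in the gas phase. The same two ends show a -21.4 kcal/mol reaction energy between the minima at the two ends of the path, in electronic energy at B3LYP-D3(BJ)/def2-SVP in the gas phase. The separated molecules show a -31.4 kcal/mol reaction energy between the separate, relaxed molecules of the two sides, in electronic energy at ωB97M-V/def2-TZVP//B3LYP-D3(BJ)/def2-SVP in the gas phase. The blind forecast of -31.0 kcal/mol for the reaction energy in electronic energy between the separate, relaxed molecules of the two sides at ωB97M-V/def2-TZVP//B3LYP-D3(BJ)/def2-SVP in the gas phase was 0.4 kcal/mol too high, which counts as a hit.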